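In `C[C@H:2]1[CH:5]=[C:7](Cl)[CH2:6][S:4]1(=O)=O>>C/[CH:2]=[CH:5]\[C:7](Cl)=[CH2:6].O=[S:4]=O`, the reacting sulfur S4 carries two oxygens, its neighbour C2 bears a methyl group and one hydrogen, and its neighbour C6 is a methylene. As drawn, from left to right, this step is a cheletropic loss of sulfur dioxide from a 3-sulfolene to a diene. The reactant is a five-membered ring of C2, C5, C7, C6 and S4, with a double bond between C5 and C7; C7 bears the chlorine and C5 one hydrogen. C2 is a stereocentre, with its configuration drawn. The bonds C2-S4 and C6-S4 both break, and S4 with its two oxygens makes up sulfur dioxide. C2-C5 rises to a double bond, C7-C6 rises to a double bond, and C5-C7 drops to a single bond. In the open-chain diene, the C2-C5 double bond is drawn with the methyl group and C7 on the same side. Every barrier is taken from the reactant at its lowest located minimum; the structures are the gas-phase ones throughout, and a solvent model is laid on them in single-point calculations; every barrier here is an electronic energy at B3LYP-D3(BJ)/def2-SVP. This step's barrier is 23.1 kcal/mol in the gas phase and 23.5 kcal/mol in a conductor-like polarizable continuum model of toluene; that makes a shift of +0.4 kcal/mol. In the class as counted, 494 steps, the shift of the barrier has +0.7 kcal/mol as its median and +0.1 kcal/mol to +1.2 kcal/mol as the span of eight in ten; this step is one of the counted; it lies within that span. Turning to a further step of this class, to get the barrier in the conductor-like model of toluene, add 0.7 kcal/mol to the one in the gas phase, plus or minus 0.6 kcal/mol (so far does the span reach from its median); the margin tells how well the one medium's barrier can stand in for the other's, nothing on the continuum model's accuracy; at 0.6 kcal/mol the margin is over half of the median's 0.7 kcal/mol: the rule says which way the barrier shifts rather than how far. Worked through for this step, 23.1 kcal/mol plus 0.7 kcal/mol equals 23.8 kcal/mol; in the conductor-like model of toluene the calculation finds 23.5 kcal/mol; the two lie 0.3 kcal/mol apart, inside the margin; without the 0.7 kcal/mol of the rule the gap is 0.4 kcal/mol. On the same geometries the more reliable ωB97M-V/def2-TZVP gives this step a gas-phase barrier of 37.9 kcal/mol.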